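On seeing `C(CSc1cccc2c1CC[C@@H]2NC[C:9]#[CH:4])c1ccc(cc1)OC.c1cc(ccc1OC)[N:6]=[N+:3]=[N-:2]>>c1cc(ccc1CCSc1c2c(ccc1)[C@@H](NC[c:9]1[cH:4][n:6](-c3ccc(cc3)OC)[n:3][n:2]1)CC2)OC`, the forecaster thought that distorting both partners would be the main cost. As drawn, the step is a cycloaddition of an azide to a terminal alkyne that gives the 1,4-triazole. In the reactants C4 is the terminal alkyne carbon and C9 the internal one, which bears the methylene group on the amine nitrogen. N6 is the azide nitrogen bonded to the anisyl ring, N3 the central one and N2 the terminal one. In the product C4-N6 and C9-N2 are new bonds. The product carries a five-membered triazole ring.

The forecaster had the drawings, the bonds that change, the method and what was asked, and no number. Bending the azide was expected to weigh heaviest. The forecaster judged that neither partner was strongly activated. The aminomethyl group on the alkyne would withdraw electrons only weakly, and the methoxy group should make the aryl azide somewhat electron-rich. The forecaster concluded that there would be little polar acceleration. The forecaster reasoned that a barrier in electronic energy would omit entropy and zero-point terms. The forecaster thought the large flexible substrate might also gain dispersion contact with the anisyl ring at the transition state. It expected this attraction to lower the barrier slightly.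

The forecaster reasoned that the bond at the terminal nitrogen would run ahead at the transition state. N2 was thought to be less encumbered and, mistakenly, to carry the nucleophilic end, which in an azide is the substituted nitrogen, here N6. N6 should be encumbered by the aryl group, and its lone pair should be partly delocalised. The substituent on C9 was thought to retard C9-N2 slightly. It expected C9-N2 to be the shorter forming bond and C4-N6 the longer.

The origin of the energies and structures is a neural network potential, OrbMol v2. The potential approximates ωB97M-V/def2-TZVPD. Energies and geometries both include a correction from a small network trained on like steps at the potential's target DFT level. Gas-phase electronic energy is meant, counted from the separated molecules. The two reactants face a barrier of 15.4 kcal/mol. The blind guess of 17.0 kcal/mol for the barrier was 1.6 kcal/mol too high. The step as a whole carries an energy change of -76.7 kcal/mol between the isolated, relaxed molecules of the two sides. One initial conformer underlies the barrier.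

Next come the bonds themselves. The charges and the Wiberg bond orders were computed with GFN2-xTB. The forming bonds appear as C4-N6 with a bond order of 0.25 in the transition structure and C9-N2 with a bond order of 0.26. Among the bonds within the partners stand C4-C9 with a bond order of 2.58, N6-N3 with a bond order of 1.43 and N3-N2 with a bond order of 2.09.

The distances complete the comparison. The product has C4-N6 measuring 1.35 Å in the path's last minimum and C9-N2 measuring 1.36 Å at the path's end. The saddle point has C4-N6 of length 2.12 Å. The forecast of 2.20 Å for C4-N6 came out 0.08 Å too long. Its partner bond shows C9-N2 of length 2.16 Å at the saddle point. The forecast of 2.10 Å for C9-N2 turned out 0.06 Å too short.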